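`CC[C:6]#[N+:9][O-:8].CN(C)/[CH:4]=[CH:2]/C#N`

The ring in which the bonds change has five atoms: C6, N9 and O8 come from one molecule, C4 and C2 from the other. The molecule `CC[C:6]#[N+:9][O-:8]` is propanenitrile oxide. Its carbon C6 is triply bonded to N9, and N9 is singly bonded to the terminal oxygen O8. N9 carries a formal positive charge and O8 a formal negative charge. An ethyl group is the one substituent on this three-atom chain, and it stands on C6. Its partner, `CN(C)/[CH:4]=[CH:2]/C#N`, is an alkene with a double bond between C4 and C2, and each of these carbons carries one hydrogen. C4 also bears a dimethylamino group, attached through its nitrogen. C2 bears a cyano group, attached through its carbon. The two groups stand on opposite sides of the double bond, as the drawn (E) geometry shows.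

The two ends of the three-atom chain attach to the two alkene carbons. At one end, the new bond C6-C2 forms, joining the ethyl-bearing carbon to the cyano-bearing carbon. At the other end, the new bond O8-C4 forms, joining the oxygen to the amino-bearing carbon. C2-C4 drops to a single bond, and C6-N9 drops to a double bond. The product, `CC[C:6]1=[N:9][O:8][C@H:4](N(C)C)[C@H:2]1C#N`, is a neutral dihydroisoxazole, a five-membered ring with its oxygen and nitrogen side by side. Around the ring, the atoms run C6, N9, O8, C4, C2 and back to C6. The ethyl group stays on C6, the ring carbon double-bonded to N9. The cyano group stays on C2, which lies between C6 and C4. The dimethylamino group stays on C4, which now carries both O8 and the amino nitrogen. C2 and C4 are neighbouring stereocentres, and each keeps its hydrogen.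

As drawn, this reaction is a 1,3-dipolar cycloaddition of a nitrile oxide to an alkene; a card of that class is counted over 33 such reactions that we have computed ourselves, each with a path that joins its two ends; all of them pair a nitrile oxide with an (E)-1,2-disubstituted alkene, and vary in the group on the nitrile oxide's carbon and in the (E) group on the beta carbon of the unsaturated nitrile. Energies are electronic energies at ωB97M-V/def2-TZVP//B3LYP-D3(BJ)/def2-SVP in the gas phase; a barrier counts from the separated molecules. The card's barriers have a median of 14.0 kcal/mol; eight of ten lie between 10.8 kcal/mol and 21.3 kcal/mol. With each member left out in turn, the median of the others misses its barrier by 4.5 kcal/mol on the mean and comes within two kcal/mol for 9% of them. Made without this reaction, the estimate is 15.1 kcal/mol. Its calculated barrier is 10.9 kcal/mol. Against the card's middle eight tenths this barrier lies at the span's lower edge. The estimate came out 4.2 kcal/mol too high, a miss about as large as the card's mean error of 4.5 kcal/mol. At the saddle point, for C6-C2 the card's middle eight tenths run from 2.04 Å to 2.20 Å, the card's estimate is 2.14 Å, the calculated length 2.14 Å; for O8-C4 the card's middle eight tenths run from 2.25 Å to 2.45 Å, the card's estimate is 2.31 Å, the calculated length 2.42 Å. The saddle point is early, judged by how far the bond changes have come.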